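Five atoms make up the ring in which the bonds change, and the drawing is where I begin: `[CH2:2]=[N+:5]=[N-:7].C[N:4]=[CH2:8]>>C[N:4]1[N:7]=[N:5][CH2:2][CH2:8]1`. Three of those atoms, C2, N5 and N7, belong to `[CH2:2]=[N+:5]=[N-:7]`, with a positive formal charge on N5 and a negative one on N7. The other two, N4 and C8, are the carbon-nitrogen double bond of `[CH2:8]=[N:4]C`, and N4 also carries a methyl group. Two bonds form, C2-C8 and N7-N4. C2-N5 drops to a single bond. C8-N4 drops to a single bond. The product, `C[N:4]1[CH2:8][CH2:2][N:5]=[N:7]1`, is a neutral five-membered ring with two adjacent ring carbons, C2 and C8, and a chain of three nitrogens, N5, N7 and N4.

The step drawn here, read from left to right, is a 1,3-dipolar cycloaddition of a diazo compound to an imine.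

As someone who plans reactions around a barrier, I have three questions for this one step. How high is the climb? From what point is it counted? How much does the figure move with the method used on the same structures?

For a figure to work with, energies are given in electronic energy at ωB97M-V/def2-TZVP//B3LYP-D3(BJ)/def2-SVP in the gas phase and a barrier is counted from the separated molecules, unless something else is named. The calculation assigns this saddle point a barrier that comes to 18.1 kcal/mol in electronic energy above the separated molecules at ωB97M-V/def2-TZVP//B3LYP-D3(BJ)/def2-SVP in the gas phase.

That figure starts with the two molecules apart. The two partners also form a complex, and that minimum gives a second place to start counting. The same saddle point then stands at a barrier that comes to 21.8 kcal/mol in electronic energy above the complex of the two partners at ωB97M-V/def2-TZVP//B3LYP-D3(BJ)/def2-SVP in the gas phase. Counted from the complex of the two partners the barrier in electronic energy at B3LYP-D3(BJ)/def2-SVP in the gas phase is 5.5 kcal/mol higher than counted from the separated molecules. Keep basis-set superposition in mind: with a double-zeta basis, partners that sit close use each other's basis functions, so the complex and the saddle point both come out a few kcal/mol too low relative to the separated molecules.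

Now for the method, with the starting point back at the separated molecules. Here are the five values side by side. Keeping the structures of the saddle point and of the minima on both sides as B3LYP-D3(BJ)/def2-SVP gave them, the barrier in electronic energy above the separated molecules in the gas phase is 15.0 kcal/mol at B3LYP-D3(BJ)/def2-SVP, 16.8 kcal/mol at B3LYP-D3(BJ)/def2-TZVP, 14.8 kcal/mol at PBE0-D3(BJ)/def2-TZVP, 17.7 kcal/mol at ωB97X-D/def2-SVP and 18.1 kcal/mol at ωB97M-V/def2-TZVP.

Each value can also be read against the level that built the structures. Begin with the same functional in another basis: with B3LYP-D3(BJ)/def2-SVP as the reference, B3LYP-D3(BJ)/def2-TZVP//B3LYP-D3(BJ)/def2-SVP gives a barrier, counted from the separated molecules, that is 1.8 kcal/mol higher, in electronic energy in the gas phase. Then comes a change of functional in the new basis: with B3LYP-D3(BJ)/def2-SVP as the reference, PBE0-D3(BJ)/def2-TZVP//B3LYP-D3(BJ)/def2-SVP moves the barrier, counted from the separated molecules, by no more than 0.2 kcal/mol, in electronic energy in the gas phase: the two values count as about the same. The last comparison changes the functional and keeps the original basis: with B3LYP-D3(BJ)/def2-SVP as the reference, ωB97X-D/def2-SVP//B3LYP-D3(BJ)/def2-SVP gives a barrier, counted from the separated molecules, that is 2.7 kcal/mol higher, in electronic energy in the gas phase.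

Where does the step lead once the ring has closed?

The step has a reaction energy that comes to -27.5 kcal/mol in electronic energy between the minima at the two ends of the path at ωB97M-V/def2-TZVP//B3LYP-D3(BJ)/def2-SVP in the gas phase.

The calculation also has a reaction energy that comes to -23.8 kcal/mol in electronic energy between the minima at the two ends of the path at B3LYP-D3(BJ)/def2-SVP in the gas phase.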